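`N#C[C:5]#[N+:7][O-:3].CC(=O)O[CH:8]=[C:6](C)C`

The bonds change inside a ring of five atoms: C5, N7 and O3 from one partner, C8 and C6 from the other. The three-atom partner is `N#C[C:5]#[N+:7][O-:3]`, a chain in which C5 carries a cyano group, N7 bears the formal positive charge and O3 the formal negative one. The two-atom partner is `CC(=O)O[CH:8]=[C:6](C)C`, an alkene in which C8 carries the acetoxy group and one hydrogen, and C6 carries two methyl groups. The product is `CC(=O)O[C@H:8]1[C:5](C#N)=[N:7][O:3][C:6]1(C)C`, where the same five atoms make up a five-membered ring as drawn.

Reading the two sides against each other gives the list of changes. C5-C8 forms, and it joins the carbon with the cyano group to the carbon with the acetoxy group. O3-C6 forms, and it ties the oxygen to the carbon with the two methyl groups. The triple bond C5-N7 drops to a double bond, and the double bond C8-C6 drops to a single bond. N7 and O3 are joined by a single bond in both drawings, and the formal charges on them are gone in the product.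

That leaves several things open for somebody who wants to picture this ring closure. How many stages does the path have? Where on the path does the top of the hill stand, and how high is it? How do the two new bonds look near the start of the stretch, and how do they look at its end?

Two conventions come in here. For everything that follows, the bond orders are of Wiberg's kind, in the IAO basis and the charges are IAO charges. As for the energy scale, energies are given in electronic energy at B3LYP-D3(BJ)/def2-SVP in the gas phase, unless something else is named, and a barrier is counted from the complex of the two partners.

The number of stages is the thing to settle at the outset, and the calculation finds that along the path the bonds change in one stage.

Now to the walk along the path. Near the reactant end, the things to look at are the two gaps across which the partners face each other, one at the carbon end of the chain and one at its oxygen end: at 4% of the stretch of the path in which the bonds change the electronic energy at B3LYP-D3(BJ)/def2-SVP in the gas phase is 13.6 kcal/mol above the complex of the two partners, with C5-C8 at 2.51 Å (bond order 0.07), O3-C6 at 2.59 Å (0.05).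

The next thing to look for is the top. In the computed path, the transition state lies at 26% of the stretch of the path in which the bonds change. Taking all the changing bonds as the measure, judged by how far the bond changes have come, the transition state is early. The height of that top comes out as a barrier of 17.9 kcal/mol in electronic energy above the complex of the two partners at B3LYP-D3(BJ)/def2-SVP in the gas phase. On the same geometries, a second method yields a barrier of 19.5 kcal/mol in electronic energy above the complex of the two partners at ωB97M-V/def2-TZVP//B3LYP-D3(BJ)/def2-SVP in the gas phase.

How do the two new bonds fare on the far side of the top? Each has its own marker along the stretch. For the carbon-carbon link, C5-C8 is half changed at 40% of the stretch of the path in which the bonds change. For the link from oxygen to the dimethyl carbon, O3-C6 is half changed at 53% of that stretch.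

What remains is the product end, where the ring is closed and the same two distances can be read as bonds of the new heterocycle: at 99% of the stretch of the path in which the bonds change the electronic energy at B3LYP-D3(BJ)/def2-SVP in the gas phase is 28.7 kcal/mol below the complex of the two partners, with C5-C8 at 1.54 Å (bond order 0.95), O3-C6 at 1.63 Å (0.79).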